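Exam question: for the step below, what happens along the path from the two reactants to the ring, where does the transition state lie, and how high is the barrier?

The structures come first: `Cl[C:2]#[N+:8][N-:3]c1ccccc1.C[C:5](CO)=[CH2:4]>>C[C@@:5]1(CO)[C:2](Cl)=[N:8][N:3](c2ccccc2)[CH2:4]1`.

Two partners stand on the left. In the one with the phenyl ring, C2 at one end of a chain of three atoms carries chlorine, N3 at the other end carries the phenyl group, and N8 sits between them, joined to C2 by a triple bond and to N3 by a single bond. N8 is drawn positive and N3 negative. In the other partner, C5 carries a methyl group and a hydroxymethyl group, and a double bond joins it to C4, a methylene end with hydrogens alone on it.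

As drawn, from left to right, this step is a 1,3-dipolar cycloaddition of a nitrile imine to an alkene.

Two bonds form, C2-C5 and N3-C4. They close a ring of five atoms: C2, N8, N3, C4 and C5. C5-C4 drops to a single bond. C2-N8 is drawn triple on the left and double on the right. In the ring as drawn, C2 keeps its chlorine, N3 keeps its phenyl group, and C5 keeps its methyl and hydroxymethyl groups.

What stays open is how the path runs between these two drawings. By bond order is meant the Wiberg bond order in the IAO basis, by charge the IAO charge. Unless something else is named, barriers are counted from the complex of the two partners and given in electronic energy, in the gas phase, at B3LYP-D3(BJ)/def2-SVP.

The pairs of atoms to look at are C2 with C5 and N3 with C4. The point at 25% of the stretch of the path in which the bonds change has an electronic energy at B3LYP-D3(BJ)/def2-SVP in the gas phase of 9.4 kcal/mol above the complex of the two partners, with 2.48 Å for C2-C5 (bond order 0.15), 2.55 Å for N3-C4 (0.14).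

Where does the transition state lie? The transition state is reached at 29% of the stretch of the path in which the bonds change.

How high does it stand? The climb comes out as a barrier of 9.6 kcal/mol at B3LYP-D3(BJ)/def2-SVP in the gas phase, in electronic energy, above the complex of the two partners, beside a barrier of 11.4 kcal/mol at ωB97M-V/def2-TZVP//B3LYP-D3(BJ)/def2-SVP in the gas phase, in electronic energy, above the complex of the two partners.

How far have the two forming bonds come there? At the transition state the two forming bonds stand, on average, at 18% of their change in bond order; under 40% counts as early and over 60% as late, so it is early; the per cent of the stretch measures something else, the place on the way. Along the path the bonds change in one stage.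

Then C2-C5 and N3-C4 are again the bonds to read. The point at 76% of the stretch of the path in which the bonds change has an electronic energy at B3LYP-D3(BJ)/def2-SVP in the gas phase of 16.1 kcal/mol below the complex of the two partners, with 1.79 Å for C2-C5 (bond order 0.80), 1.99 Å for N3-C4 (0.70).

The point at 76% of that stretch is not the path's end: its energy stands 46.5 kcal/mol above the minimum at the product end of the path.

For the step as a whole, the calculation gives a -62.6 kcal/mol reaction energy at B3LYP-D3(BJ)/def2-SVP in the gas phase, in electronic energy, between the minima at the two ends of the path.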